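The ring of four reacting atoms at the saddle point of `C[C:8](N)=[C:4](C)C.C[C:6](=O)[NH2:5]>>C[C:6](=O)[C:8](C)(N)[C:4](C)(C)[NH2:5]` holds C4, C8, C6 and N5. Which atoms are these in the drawn molecules? C4 and C8 are the two carbons of the double bond in `C[C:4](C)=[C:8](C)N`, with an amino group on C8 and two methyl groups on C4. C6 and N5 are the carbonyl carbon and the nitrogen of `CC(N)=O`.

Which bonds change on the way to `C[C:6](=O)[C:8](C)(N)[C:4](C)(C)[NH2:5]`? C6-C8 forms and N5-C4 forms. C6-N5 breaks. C8-C4 drops to a single bond. In the drawn product the carbonyl group stands on C8, and N5 stands on C4 as an amino group.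

Where do the structures of this step come from? The saddle point and the minima on both sides were optimised at B3LYP-D3(BJ)/def2-SVP. The other three levels, B3LYP/def2-SVP, M06-2X/def2-TZVP and ωB97M-V/def2-TZVP, are single points on those geometries.

How high is the barrier, and how far does the number differ from level to level? Barriers are counted from the separated molecules; unless something else is named they are given in electronic energy, in the gas phase, at B3LYP-D3(BJ)/def2-SVP.

What does B3LYP/def2-SVP do to the barrier? Set against B3LYP-D3(BJ)/def2-SVP, B3LYP/def2-SVP//B3LYP-D3(BJ)/def2-SVP raises the barrier, counted from the separated molecules, by 9.4 kcal/mol, both in electronic energy in the gas phase.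

What about M06-2X/def2-TZVP? Set against B3LYP-D3(BJ)/def2-SVP, M06-2X/def2-TZVP//B3LYP-D3(BJ)/def2-SVP raises the barrier, counted from the separated molecules, by 4.8 kcal/mol, both in electronic energy in the gas phase.

And ωB97M-V/def2-TZVP? Set against B3LYP-D3(BJ)/def2-SVP, ωB97M-V/def2-TZVP//B3LYP-D3(BJ)/def2-SVP raises the barrier, counted from the separated molecules, by 3.3 kcal/mol, both in electronic energy in the gas phase.

With the three shifts settled, what are the barriers themselves? The reference figure for this step is a 53.4 kcal/mol barrier in electronic energy above the separated molecules at B3LYP-D3(BJ)/def2-SVP in the gas phase. The first single point has a 62.8 kcal/mol barrier in electronic energy above the separated molecules at B3LYP/def2-SVP//B3LYP-D3(BJ)/def2-SVP in the gas phase. The second single point has a 58.1 kcal/mol barrier in electronic energy above the separated molecules at M06-2X/def2-TZVP//B3LYP-D3(BJ)/def2-SVP in the gas phase. The third single point comes out with a 56.7 kcal/mol barrier in electronic energy above the separated molecules at ωB97M-V/def2-TZVP//B3LYP-D3(BJ)/def2-SVP in the gas phase.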